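Groups first, in `Fc1ccccc1[C:5]#[N+:7][CH2-:1].FC(F)(F)[C:4]#[N:9]>>Fc1ccccc1[C:5]1=[N:7][CH2:1][N:9]=[C:4]1C(F)(F)F`. C5 carries a benzene ring with a fluorine on the ring carbon next to the point of attachment, and it is triple-bonded to N7, which has the formal plus charge. C1 is a methylene end with the formal minus charge, bonded to N7. C4 carries the trifluoromethyl group and is triple-bonded to N9.

As drawn, from left to right, this step is a 1,3-dipolar cycloaddition of a nitrile ylide to a cyano group.

Partner A is `[CH2-:1][N+:7]#[C:5]c1ccccc1F`, which bears C1, C5 and N7, and partner B is `[N:9]#[C:4]C(F)(F)F`, which bears C4 and N9. Two bonds form: C5-C4 and C1-N9. The product is a five-membered ring. C4-N9 and C5-N7 are each drawn triple on the left and double on the right. Open for now: what do the new bonds look like at the saddle point, which partner gives electrons, what does bending each one cost, and how high is the climb?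

Geometry comes next. The saddle point has lengths of 2.24 Å for C5-C4 and 2.52 Å for C1-N9 at the transition state. Charges are IAO charges and bond orders are Wiberg bond orders in the IAO basis, at B3LYP-D3(BJ)/def2-SVP. So how far has each new bond come? C5-C4 stands at 22% of its change in bond order at the transition state, and C1-N9 stands at 14% of its change in bond order. The two forming bonds have made 18% of their change in bond order on average, and the transition state is early. And what about C4-N9 and C1-N7 at that point? That structure has a C4-N9 bond order of 2.62 at the transition state and a C1-N7 bond order of 1.60. The path has a single stage.

Which way does the electron density go? Partner A has given up 0.24 e of charge at the transition state, and partner B has taken up 0.24 e of charge at the transition state. On the orbital side, the gap from the HOMO of partner B to the LUMO of partner A at B3LYP-D3(BJ)/def2-SVP, 9.0 eV, is larger than the gap from the HOMO of partner A to the LUMO of partner B at B3LYP-D3(BJ)/def2-SVP, 4.5 eV.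

Now the energies. Here the level is ωB97M-V/def2-TZVP//B3LYP-D3(BJ)/def2-SVP in the gas phase, energies are told in free energy (low modes after Grimme, 1 atm) and a barrier is measured from the separated molecules, save where something else is named. What does it cost to bend each partner into shape? The electronic distortion energy of partner B at B3LYP-D3(BJ)/def2-SVP in the gas phase, 8.4 kcal/mol, is larger than that of partner A, 7.3 kcal/mol. Set beside those costs, the calculation has an electronic interaction energy of -21.5 kcal/mol between the two distorted partners at the transition state at B3LYP-D3(BJ)/def2-SVP in the gas phase.

How high is the climb? The step has a 12.3 kcal/mol barrier at ωB97M-V/def2-TZVP//B3LYP-D3(BJ)/def2-SVP in the gas phase, in free energy (low modes after Grimme, 1 atm), above the separated molecules. And where does it end? The path closes with a reaction energy of -53.4 kcal/mol at ωB97M-V/def2-TZVP//B3LYP-D3(BJ)/def2-SVP in the gas phase, in free energy (low modes after Grimme, 1 atm), between the separate, relaxed molecules of the two sides.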